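Which bonds have to be made and which undone in `O=C1CC[N+:1](=[CH2:8])[N-:3]1.O=C(C(F)(F)F)[CH:4]=[CH2:7]>>O=C1CC[N:1]2[CH2:8][C@H:4](C(=O)C(F)(F)F)[CH2:7][N:3]12`?

The step drawn here, read from left to right, is a 1,3-dipolar cycloaddition of an azomethine imine to an alkene.

Two bonds form, C8-C4 and N3-C7. C8-N1 drops to a single bond, and C4-C7 drops to a single bond. No pair of bonded atoms comes apart.

What is the molecule carrying N1 and N3? It is a five-membered ring built from N1, N3, a carbonyl carbon and two methylene carbons. N3 is bonded to N1 and to the carbonyl carbon, and the two methylene carbons run from the carbonyl carbon to N1. N1 has the positive formal charge and a double bond to C8, a methylene carbon outside the ring. N3 has the negative formal charge.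

What is its partner? The alkene has a terminal methylene carbon, C7, double-bonded to C4. C4 bears one hydrogen and the trifluoroacetyl group, whose carbonyl carbon is bonded directly to C4.

What stands on the product side? It is one molecule without formal charges, made of two five-membered rings that share the nitrogen-nitrogen bond. The new ring consists of N1, C8, C4, C7 and N3.

What sits at the reacting atoms in the product? C8 and C7 are methylene carbons on either side of C4, and C4 is drawn as a stereocentre with one defined configuration. N1 and N3 each have three single bonds: N1 to N3, C8 and a ring methylene carbon, N3 to N1, C7 and the ring carbonyl carbon.

Reaction energies are differences between the separate, relaxed molecules of the two sides; the geometries come from B3LYP-D3(BJ)/def2-SVP and stay the same at both levels; electronic energies in the gas phase are used throughout.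

This step's reaction energy is -41.7 kcal/mol at B3LYP-D3(BJ)/def2-SVP and -44.2 kcal/mol at ωB97M-V/def2-TZVP; that is a shift of -2.5 kcal/mol.

For this class (238 counted steps), shifts run from -2.9 kcal/mol to -0.7 kcal/mol in eight cases of ten, with a median of -1.9 kcal/mol; among those counted, this step lies inside that span.

With a further step of this class in hand, the estimate of the reaction energy at ωB97M-V/def2-TZVP is the value at B3LYP-D3(BJ)/def2-SVP less 1.9 kcal/mol, give or take 1.2 kcal/mol, that span's farthest reach from its median; what the margin covers is the shift's spread among the counted steps, not the error of either level.

Applied to this step, the rule turns -41.7 kcal/mol into -43.6 kcal/mol (less 1.9 kcal/mol); the value computed at ωB97M-V/def2-TZVP is -44.2 kcal/mol; the difference, 0.6 kcal/mol, is inside the margin.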